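`C[S@@+:7]([CH2-:9])[CH2:3][CH:1](C1CC1)C1CC1`

On S7 of the reactant sit a methyl group and two methylene carbons: C9, which bears a formal negative charge beside the formal positive charge on S7, and C3, which is bonded to C1. C1 is a methine carbon that carries H1 and two cyclopropyl rings, each attached through one ring carbon. The reaction as drawn is `C[S@@+:7]([CH2-:9])[CH2:3][CH:1](C1CC1)C1CC1>>C[S:7][CH3:9].C1CC1[C:1](C1CC1)=[CH2:3]`. The step drawn here, read from left to right, is an alpha',beta elimination of a free sulfonium ylide over five centres, the ylide carbon taking the beta hydrogen, giving an alkene and a sulfide. Three drawn bonds change: the H1-C9 bond forms, and the H1-C1 and C3-S7 bonds break. One product is dimethyl sulfide, `C[S:7][CH3:9]`, in which S7 is an uncharged sulfur and C9, now bearing the former H1, is its second methyl group. The other product is `[CH2:3]=[C:1](C1CC1)C1CC1`, whose new C1-C3 double bond ends in the terminal methylene carbon C3. Both barriers are electronic energies in the gas phase, counted from the reactant at its lowest located minimum, on geometries from B3LYP-D3(BJ)/def2-SVP. From B3LYP-D3(BJ)/def2-SVP to ωB97M-V/def2-TZVP this step's barrier goes from 10.7 kcal/mol to 20.0 kcal/mol: by +9.3 kcal/mol. Eight of ten of the 62 steps of its class computed alike show a move between +7.3 kcal/mol and +10.2 kcal/mol, with a median of +9.0 kcal/mol: this step lies inside that span. The ωB97M-V/def2-TZVP barrier of a next step computed alike is estimated from its B3LYP-D3(BJ)/def2-SVP barrier by adding the class's median, and 1.7 kcal/mol is the allowance: no fewer than eight of ten counted steps lay within the allowance. If nothing is added, this step's barrier at B3LYP-D3(BJ)/def2-SVP is 9.3 kcal/mol off the one at ωB97M-V/def2-TZVP; adding the median gives 19.7 kcal/mol and leaves 0.3 kcal/mol: within the allowance. This step belongs to the 62 steps counted.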